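`C[c:5]1[n:3][n:10][cH:7][n:2][n:6]1.C[C:8](C)=[CH2:4]>>C[C@:5]12[N:3]=[N:10][C@H:7]([N:2]=[N:6]1)[CH2:4][C:8]2(C)C`

`C[c:5]1[n:3][n:10][cH:7][n:2][n:6]1.CC(=O)N[C:8](C)=[CH2:4]>>CC(=O)N[C@@:8]1(C)[C@:5]2(C)[N:3]=[N:10][C@@H:7]([N:2]=[N:6]2)[CH2:4]1`

Each of the two reactions drawn here, read from left to right, is a Diels-Alder reaction of an azine with an alkene or allene.

The methyl member and the acetamido member share the same azine, a six-membered ring of four nitrogen atoms, N2, N3, N6 and N10, and two carbon atoms, C5 and C7. C5 carries a methyl group and C7 a hydrogen. The alkene in each member has a terminal methylene carbon, C4, doubly bonded to C8, and C8 carries a methyl group. Two bonds form in both reactions: C5-C8 joins the ring carbon bearing the methyl group to the substituted alkene carbon, and C7-C4 joins the ring carbon bearing the hydrogen to the methylene end. No bond breaks as drawn. C8-C4 drops to a single bond. C5-N6, C5-N3, N2-C7 and N10-C7 each drop to a single bond, while N6-N2 and N3-N10 each rise to a double bond. The one group that differs stands on C8, an atom of the new bond C5-C8: in the methyl member it is a second methyl group, and in the acetamido member it is an acetamido group attached through its nitrogen. Each product is a bicycle in which three two-atom bridges, N3-N10, N6-N2 and C8-C4, join C5 and C7.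

Every barrier below is an electronic energy in the gas phase; for either member a barrier is the height above the separated molecules; no lower barrier is named where the two lie within 1.0 kcal/mol; no structure is optimised anew for either level: the geometries are those of B3LYP-D3(BJ)/def2-SVP.

At B3LYP-D3(BJ)/def2-SVP, the methyl member has a barrier of 10.6 kcal/mol and the acetamido member one of 8.0 kcal/mol; between the two lies a gap of 2.6 kcal/mol, the acetamido member being the lower.

The barriers at ωB97M-V/def2-TZVP are 15.4 kcal/mol for the methyl member and 14.6 kcal/mol for the acetamido member; the gap, 0.8 kcal/mol, is too close to call.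

Set against B3LYP-D3(BJ)/def2-SVP, ωB97M-V/def2-TZVP moves the methyl member's barrier by +4.8 kcal/mol and the acetamido member's by +6.6 kcal/mol; with its sign, as the acetamido member's barrier less the methyl member's, the gap reads -2.6 kcal/mol and then -0.8 kcal/mol: a move of 1.8 kcal/mol.

Over 319 counted pairs, made of 277 reactions of this class, the sizes of the moves have these medians: 4.0 kcal/mol for a barrier, 0.6 kcal/mol for a gap; for eight of ten gaps the move is 1.6 kcal/mol or less; where the gap is called at B3LYP-D3(BJ)/def2-SVP, in 193 pairs, the order holds at ωB97M-V/def2-TZVP in 151, turns in 6 and is too close to call in 36; this pair is one of those counted.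

If a further pair of this class is in question, take the gap at B3LYP-D3(BJ)/def2-SVP as the estimate of the gap at ωB97M-V/def2-TZVP, usually to within 1.6 kcal/mol; against a gap's 0.6 kcal/mol, a barrier's own median move is 4.0 kcal/mol: twice as much or more; how true either level is lies outside these numbers.

This pair's gap moves by 1.8 kcal/mol, beyond the allowance of 1.6 kcal/mol; and the order that is called at B3LYP-D3(BJ)/def2-SVP cannot be called at ωB97M-V/def2-TZVP.

How often such an estimate holds was counted on some computed cases of the class; for further cases it may hold less often.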